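`CC(C)O[C:7](=[O:1])[CH:3]=[C:5]=[O:8].[CH:10]#[CH:4]`

The bonds to be made are O1-C10 and C5-C4, and the drawn reaction shows their atoms: `CC(C)O[C:7](=[O:1])[CH:3]=[C:5]=[O:8].[CH:10]#[CH:4]>>CC(C)O[c:7]1[o:1][cH:10][cH:4][c:5](=[O:8])[cH:3]1`. As drawn, from left to right, this step is a [4+2] cycloaddition of an alpha-oxoketene with an alkyne to a 4H-pyran-4-one. Neither partner is drawn with a bond that breaks outright. In the alpha-oxoketene `CC(C)O[C:7](=[O:1])[CH:3]=[C:5]=[O:8]`, C3 carries one hydrogen and stands between C7 and C5. C7 bears the isopropoxy group and is doubly bonded to O1, and C5 is the ketene carbon, doubly bonded to both C3 and O8. Acetylene, `[CH:10]#[CH:4]`, supplies C10 and C4, each with one hydrogen, joined by a triple bond. O1 bonds to C10 and C5 bonds to C4, so a six-membered ring closes through O1, C10, C4, C5, C3 and C7. O1-C7 drops to a single bond, as does C3-C5, and C7-C3 rises to a double bond. C10-C4 becomes a double bond. In the product `CC(C)O[c:7]1[cH:3][c:5](=[O:8])[cH:4][cH:10][o:1]1`, C7 is the ring carbon bearing the isopropoxy group, C10 is joined to the ring oxygen O1, and C5 is the ring carbonyl carbon bearing O8. The zero of every barrier is the separated molecules; all barriers rest on electronic energies from B3LYP-D3(BJ)/def2-SVP; no structure was relaxed in a solvent model: each such model acts on the gas-phase geometries as they are. This step has a barrier of 17.4 kcal/mol in the gas phase and one of 20.1 kcal/mol in a conductor-like polarizable continuum model of acetonitrile; that makes a shift of +2.7 kcal/mol. With 277 steps of this class counted, the shifts centre on a median of +2.6 kcal/mol, with eight of ten inside +1.4 kcal/mol to +3.3 kcal/mol; this step is one of the counted; it lies within that span. If a further step of this class is in question, add 2.6 kcal/mol to the value in the gas phase, and the result estimates that step's barrier in the conductor-like model of acetonitrile; that estimate has a margin of 1.2 kcal/mol (so far does the span reach from its median); no error of a continuum model is in that margin, only the spread of the shift. With this step's own numbers the rule reads 17.4 kcal/mol plus 2.6 kcal/mol, or 20.0 kcal/mol; computed in the conductor-like model of acetonitrile, the barrier is 20.1 kcal/mol, and that leaves 0.1 kcal/mol, inside the margin; the barrier in the gas phase, left as it is, lies 2.7 kcal/mol from the value computed in the conductor-like model of acetonitrile. With the geometries unchanged, a better level, ωB97M-V/def2-TZVP, gives this step a gas-phase barrier of 25.5 kcal/mol.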